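Study note on one step, drawn as `FC(F)(F)c1cccc(C[S:1][O:4][CH2:8][C:5]#[CH:9])c1>>FC(F)(F)c1cccc(C[S@@:1]([CH:9]=[C:5]=[CH2:8])=[O:4])c1`. On the left, S1 carries a benzylic methylene, and the benzene ring behind that methylene has a trifluoromethyl group meta to it. S1 is singly bonded to O4, and O4 sits on the methylene carbon C8 of a propargyl group. C8 is joined to the alkyne carbon C5, whose partner C9 is the terminal alkyne carbon with one hydrogen. As drawn, from left to right, this step is a [2,3]-sigmatropic rearrangement of a propargylic sulfenate to an allenyl sulfoxide.

The reactant is a neutral molecule, and its reacting stretch reads S1, O4, C8, C5, C9: five atoms in a row, with S1 and C9 at the two ends. The product is a neutral sulfoxide in which S1 holds the benzylic methylene, O4 and C9. Its three-carbon unit is an allene running C9, C5, C8: C9 bears sulfur and one hydrogen, C5 is the middle carbon with no hydrogen, and C8 is a methylene end. New on the product side is C9-S1, which joins the two ends of the stretch. C8-O4 breaks, and O4 is left as the terminal oxygen on S1. C5-C8 rises to a double bond, O4-S1 rises to a double bond, and C9-C5 is drawn triple on the left and double on the right. The two sides are isomers, and the drawn product carries a defined configuration at S1, a mark absent from S1 in the reactant.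

One set of geometries, optimised at B3LYP-D3(BJ)/def2-SVP, serves both levels; all energies are electronic energies in the gas phase; each reaction energy is taken between the reactant and the product, each at its lowest located minimum. This step's reaction energy is 1.4 kcal/mol at B3LYP-D3(BJ)/def2-SVP and -9.8 kcal/mol at B3LYP-D3(BJ)/def2-TZVP: the reaction energy shifts by -11.2 kcal/mol; so the reaction energy changes sign with the level. Over 89 counted steps of this class, the median shift is -11.8 kcal/mol, with eight of ten between -12.8 kcal/mol and -11.3 kcal/mol; among those counted, this step lies over that span. With a further step of this class in hand, its reaction energy at B3LYP-D3(BJ)/def2-SVP less 11.8 kcal/mol stands for the one at B3LYP-D3(BJ)/def2-TZVP; 1.0 kcal/mol is the margin, as far as that span reaches from the median; such a margin covers the move from one level to the other and says nothing of the error left at the second. For this step the rule yields 1.4 kcal/mol less 11.8 kcal/mol, that is -10.4 kcal/mol; the calculation at B3LYP-D3(BJ)/def2-TZVP has -9.8 kcal/mol, 0.6 kcal/mol away, inside the margin; since the margin is the span's longer side, a step beyond the end nearer the median can still lie inside it.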